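`C[C:6](=[O:5])[C:9](C(F)F)=[C:3]=[O:1].[CH:4]#[CH:8]>>C[c:6]1[o:5][cH:4][cH:8][c:3](=[O:1])[c:9]1C(F)F`

`CCC[C:9](=[C:3]=[O:1])[C:6](C)=[O:5].[CH:4]#[CH:8]>>CCC[c:9]1[c:3](=[O:1])[cH:8][cH:4][o:5][c:6]1C`

The pair shown is made of two reactions of a single class: from left to right as drawn, a [4+2] cycloaddition of an alpha-oxoketene with an alkyne to a 4H-pyran-4-one each time.

One group is exchanged between the two reactions: the difluoromethyl member has a difluoromethyl group on C9, and the propyl member has a propyl group there. On the left-hand side of each reaction stand two separate molecules: the alkyne, with its carbons C4 and C8, and an open-chain alpha-oxoketene. In that chain C9 is doubly bonded to C3, C3 is doubly bonded to O1, and C9 is singly bonded to C6, the carbon of an acetyl group whose oxygen is O5. The right-hand side of each reaction is one molecule, a six-membered ring with one oxygen among its atoms. In both members, O5-C4 and C3-C8 are new bonds on the right-hand side, and they close the ring. No bond between two atoms is gone outright. C4-C8 drops from a triple to a double bond, O5-C6 drops to a single bond, C9-C3 drops to a single bond, and C6-C9 rises to a double bond. The exchanged group stays on C9, an atom whose bonds change: on the left-hand side C9 is a carbon of the ketene, and on the right-hand side it is the ring carbon between C3 and C6.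

The reaction energies compared are electronic ones, for the gas phase; a difference of 1.0 kcal/mol or less is too close to call; above that, the lower reaction energy is the more negative or less positive one; at neither level is a structure relaxed again: reactants and products stand as optimised at B3LYP-D3(BJ)/def2-SVP; a reaction energy is, for both members, the difference between the separate, relaxed molecules of the two sides, left-hand side subtracted from right-hand side.

At M06-2X/def2-TZVP, -60.7 kcal/mol is computed as the reaction energy of the difluoromethyl member, -59.1 kcal/mol as that of the propyl member; the difference comes to 1.6 kcal/mol, and the lower value belongs to the difluoromethyl member.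

At ωB97M-V/def2-TZVP the difluoromethyl member shows a reaction energy of -60.2 kcal/mol, the propyl member one of -59.0 kcal/mol: a difference of 1.2 kcal/mol, and the difluoromethyl member lies lower.

On paper, the propyl member's reaction forwards and the difluoromethyl member's backwards add up to an exchange, whose energy is the propyl member's reaction energy less the difluoromethyl member's.

From M06-2X/def2-TZVP to ωB97M-V/def2-TZVP, +0.5 kcal/mol is the shift of the difluoromethyl member's reaction energy and +0.1 kcal/mol that of the propyl member's; the difference between the two changes by 0.4 kcal/mol, from +1.6 kcal/mol to +1.2 kcal/mol.

For this class the count runs over 333 pairs, which draw on 229 reactions: 0.3 kcal/mol is the median size of a difference's change, 0.5 kcal/mol that of a reaction energy's shift; in eight pairs out of ten the change is 0.6 kcal/mol or less; 214 pairs can be ranked at M06-2X/def2-TZVP, and at ωB97M-V/def2-TZVP the ranking is unchanged in 202, reversed in none and lost, as too close, in 12; that count includes this pair.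

For one more pair from the class, take the difference as it stands at M06-2X/def2-TZVP and use that value at ωB97M-V/def2-TZVP: eight pairs out of ten stay within 0.6 kcal/mol; of the 214 ranked pairs the ranking survives in 202; the 0.3 kcal/mol of a difference compares with 0.5 kcal/mol for a reaction energy on its own: larger, though not double; agreement between the two settings is counted; the accuracy of either level is a separate matter.

This pair's own difference changes by 0.4 kcal/mol between the two settings, within the rule's 0.6 kcal/mol; at M06-2X/def2-TZVP as at ωB97M-V/def2-TZVP, the lower reaction energy belongs to the difluoromethyl member.

How often such an estimate holds was counted on some computed cases of the class; for further cases it may hold less often.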